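`c1(C)[n:5][c:3]2[n:4]([n:6]c(c2c(=O)[nH]1)SC)-[c:2]1[cH:8]ccc[c:7]1[Cl:1]`

Two rings are fused here: a five-membered ring holding the adjacent nitrogens N4 and N6, and a six-membered ring with a carbonyl, a nitrogen carrying hydrogen, a carbon carrying a methyl group, and N5. They share the edge that includes C3. A methylsulfanyl group sits on the five-membered ring, on the carbon bonded to N6. From N4 a single bond goes out to C2 of a benzene ring, which has a chlorine on C7. Here it is: `c1(C)[n:5][c:3]2[n:4]([n:6]c(c2c(=O)[nH]1)SC)-[c:2]1[cH:8]ccc[c:7]1[Cl:1]`.

Both geometries and energies rest on a neural network potential, OrbMol v2. My notes follow one motion, the turn about N4-C2, with the fused pair at one end and the chlorinated benzene ring at the other. No bond forms or breaks: this is a biaryl-type turn through the plane. Around N4-C2, C3 belongs to a fused ring, N6 is bare, C7 bears a chlorine and C8 bears a hydrogen. Going through the plane brings C3 past C8 and N6 past C7.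

Questions for myself. How far do the rings sit from each other's plane at the outset? Which atoms meet on each edge at the top? Does N4-C2 stretch there? Does the angle at N4 give way? What does the turn cost, and do the two ends come out level?

First the shape. The twist of one ring against the other is about 65° at the outset, 0° at the top and about 65° at the finish. The dihedral angle C3-N4-C2-C7 measures 180° at the top. On to the contacts, one edge at a time. On the edge where C3 faces C8, the closest contact at the top is N5···H8 at 2.10 Å. Where N6 passes C7, the nearest approach is N6···Cl1 at 2.84 Å. Back to the hinge itself. N4-C2 stands at 1.43 Å at the top, against 1.42 Å at the outset and 1.42 Å at the finish. The angle N6-N4-C2 moves from 121° at the outset to 120° at the top and to 121° at the finish. The potential aims to copy ωB97M-V in def2-TZVPD. Energies next, along that same path. Barriers start from the starting minimum, in gas-phase electronic energy. The turn goes over a saddle point 6.7 kcal/mol above the start. One starting conformer underlies the barrier. End minus start comes to 0.0 kcal/mol, and the two count as level. Last line for the margin. The passage with C3 facing C7 was not computed.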